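`CCC[CH2:5][OH:3].C1CC1[N:9]=[CH2:6]>>CCC[CH:5]=[O:3].C1CC1[NH:9][CH3:6]`

`CCC[CH2:5][OH:3].Fc1cc(F)cc([N:9]=[CH2:6])c1>>CCC[CH:5]=[O:3].Fc1cc(F)cc([NH:9][CH3:6])c1`

As drawn, from left to right, either reaction is an uncatalysed transfer of two hydrogens from an alcohol to an imine.

The single change between the two structures is the group on N9. The cyclopropyl member carries a ring of three carbon atoms there. The 3,5-difluorophenyl member carries a benzene ring with fluorine atoms at its two meta positions. In each member one ring carbon of the group is bonded directly to N9, so the group stands on an atom that takes up a new bond to hydrogen. That ring carbon is two bonds away from C6, the other atom of the imine that takes up a hydrogen. Everything else in the drawings is common to the two members. The alcohol is a straight chain of four carbon atoms ending at C5, which bears O3 with its hydrogen H3, and also H5. The imine has a terminal methylene carbon, C6, joined to N9 by a double bond. Two bonds form and two break. H5-C5 breaks and H5-C6 forms, so H5 passes from carbon to carbon. O3-H3 breaks and H3-N9 forms, so H3 passes from oxygen to nitrogen. C5-O3 rises to a double bond, and C6-N9 drops to a single bond. The alcohol becomes the aldehyde butanal. The imine becomes a secondary amine, whose N9 bears the former H3, the member's ring group and a methyl group made of C6 and the former H5.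

Which barrier is the lower is said only for gaps over 1.0 kcal/mol; both media use one set of geometries, optimised in the gas phase; both members' barriers are counted from the separated molecules; the numbers compared are electronic energies at B3LYP-D3(BJ)/def2-SVP. For the cyclopropyl member the barrier in the gas phase is 19.2 kcal/mol, for the 3,5-difluorophenyl member it is 14.2 kcal/mol: the 3,5-difluorophenyl member has the lower barrier, by 5.0 kcal/mol. In a conductor-like polarizable continuum model of toluene the calculation gives 20.1 kcal/mol for the cyclopropyl member and 15.3 kcal/mol for the 3,5-difluorophenyl member; the gap is 4.8 kcal/mol, and the lower barrier is the 3,5-difluorophenyl member's. Going from the gas phase to the conductor-like model of toluene, the barrier of the cyclopropyl member moves by +0.9 kcal/mol, that of the 3,5-difluorophenyl member by +1.1 kcal/mol: the gap (the 3,5-difluorophenyl member's barrier less the cyclopropyl member's) goes from -5.0 kcal/mol to -4.8 kcal/mol and so moves by 0.2 kcal/mol. Among 192 counted pairs that 189 reactions of the class form, barriers move by 0.8 kcal/mol in the median, gaps by 0.2 kcal/mol, each taken without its sign; in eight of ten pairs the gap moves by 0.4 kcal/mol at most; where the gap is called in the gas phase, in 103 pairs, the order holds in the conductor-like model of toluene in 88, turns in none and is too close to call in 15; this pair is one of those counted. As for a further pair of this class, the gap in the conductor-like model of toluene is usually found within 0.4 kcal/mol of the gap in the gas phase; a single barrier is another matter: its median move, 0.8 kcal/mol, is at least twice the gap's, 0.2 kcal/mol; how true the continuum model is lies outside these numbers. This pair's own move of the gap, 0.2 kcal/mol, lies within the 0.4 kcal/mol that covers eight cases of ten; and the order stands: the lower barrier is the 3,5-difluorophenyl member's in the gas phase and in the conductor-like model of toluene.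

How often such an estimate holds was counted on some computed cases of the class; for further cases it may hold less often.

B3LYP-D3(BJ)/def2-SVP puts the gas-phase barriers too low: on the same geometries ωB97M-V/def2-TZVP gives 29.6 kcal/mol for the cyclopropyl member and 25.2 kcal/mol for the 3,5-difluorophenyl member.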